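Reading `c1cc(-c2ccoc2)[n:5][c:6]([N:8]=[N+:9]=[N-:2])c1` as drawn: C6 carries the azide chain through N8, and N5 is the ring nitrogen bonded directly to C6. The chain runs N8, N9, N2, with a formal plus charge on N9 and a formal minus charge on the terminal N2. The other ring carbon bonded to N5 carries the furan ring, joined through a furan carbon that has no bond to the furan oxygen. N5 therefore has the azide-bearing carbon on one side and the furan-bearing carbon on the other, and it carries no substituent of its own. The remaining three carbons of the pyridine ring each bear a hydrogen. Ring sizes in the reactant: six atoms in the pyridine, five in the furan, with a single bond between the two rings.

The reaction is an isomerisation: nothing enters or leaves. The terminal nitrogen of the chain bonds to the ring nitrogen, so N5-N2 forms. That is the one new bond, and no bond breaks in the drawing. In the same step, C6-N8 gains double-bond character.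

The product is `c1cc(-c2ccoc2)[n:5]2[n:2][n:9][n:8][c:6]2c1`. It has a new five-membered ring of four nitrogens and one carbon, fused to the old six-membered ring, and its formal charges are gone. The two rings share the atoms N5 and C6. All three nitrogens of the azide chain now sit in the new ring, with N2 bonded to N5 and N8 bonded to C6. The furan ring stays on the same carbon, which is still bonded to N5.

A card of this reaction's class is counted over 40 reactions that we have computed ourselves, each with a path that joins its two ends; each is, as drawn, an azide-tetrazole ring closure; all of them start from a 2-azidopyridine with a group at position 6. A barrier counts from the minimum at the reactant end of the path; all energies are electronic, at ωB97M-V/def2-TZVP//B3LYP-D3(BJ)/def2-SVP in the gas phase. The card's median barrier is 20.2 kcal/mol, and eight of ten of its barriers lie between 19.6 kcal/mol and 22.3 kcal/mol. As an estimate for a member left out, the median of the others has a mean absolute error of 0.9 kcal/mol; for 88% of the members it lies within two kcal/mol. Left out in its turn, this reaction is given 20.2 kcal/mol. Its calculated barrier is 19.5 kcal/mol. Among the card's barriers this one lies at the lower edge of the span that holds eight of ten. The estimate is 0.7 kcal/mol too high; this miss is about as large as the card's mean error, 0.9 kcal/mol. At the saddle point, for N5-N2 eight of ten of the card's reactions have 1.89 Å to 1.98 Å, the card estimates 1.96 Å, and the calculation gives 2.00 Å. By how far its bonds have changed, this is an early transition state.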